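`COC(=O)c1cc[c:4](-[c:7]2[n:5][o:8][c:2](=O)[o:9]2)cc1>>COC(=O)c1cc[c:4]([N:5]=[C:7]=[O:9])cc1.O=[C:2]=[O:8]`

`O=[c:2]1[o:8][n:5][c:7](-[c:4]2ccccn2)[o:9]1>>O=[C:2]=[O:8].c1cc[c:4]([N:5]=[C:7]=[O:9])nc1`

As drawn, from left to right, either reaction is a loss of carbon dioxide from a dioxazolone to an isocyanate (the Lossen type).

The single change between the two structures is the group on C7: the 4-(methoxycarbonyl)phenyl member carries a benzene ring bearing a methyl ester group there, the 2-pyridyl member a pyridine ring. Each reactant is built on a five-membered dioxazolone ring. That ring runs from C7 through N5, O8, C2 and O9 back to C7, and C2 also bears an exocyclic carbonyl oxygen. The changed group is attached through its ring carbon C4. This atom gains one bond and loses another: C4-N5 forms and C4-C7 breaks. N5-O8 and C2-O9 break in the same reaction. C7-O9 rises to a double bond, and O8-C2 rises to a double bond. In the 2-pyridyl member the ring nitrogen is bonded directly to C4, next to a reacting atom, and none of its own bonds is among those that form or break. In the 4-(methoxycarbonyl)phenyl member carbon atoms stand on both sides of C4, and the ester group sits on the ring carbon opposite C4, three ring bonds away. Each member gives carbon dioxide, made of C2, O8 and the exocyclic oxygen, and an isocyanate in which the chain N5, C7, O9 stands on C4 of the retained group.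

No structure is optimised anew for the other kind of energy: geometries and harmonic frequencies are those of B3LYP-D3(BJ)/def2-SVP; the two barriers have one kind of zero: the reactant at its lowest located minimum; the level and the medium stay the same throughout: B3LYP-D3(BJ)/def2-SVP, in the gas phase; which barrier is the lower is said only for gaps over 1.0 kcal/mol; a free energy here means 298.15 K and an ideal gas at 1 atm for every molecule.

In electronic energy, the 4-(methoxycarbonyl)phenyl member has a barrier of 42.6 kcal/mol and the 2-pyridyl member one of 41.5 kcal/mol; the 2-pyridyl member's is the lower by 1.1 kcal/mol.

The barriers in free energy are 37.9 kcal/mol for the 4-(methoxycarbonyl)phenyl member and 37.2 kcal/mol for the 2-pyridyl member; the gap, 0.7 kcal/mol, is too close to call.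

From electronic energy to free energy the 4-(methoxycarbonyl)phenyl member's barrier moves by -4.7 kcal/mol and the 2-pyridyl member's by -4.3 kcal/mol: the gap (the 2-pyridyl member's barrier less the 4-(methoxycarbonyl)phenyl member's) goes from -1.1 kcal/mol to -0.7 kcal/mol and so moves by 0.4 kcal/mol.

Over 269 counted pairs, made of 190 reactions of this class, the sizes of the moves have these medians: 4.3 kcal/mol for a barrier, 0.2 kcal/mol for a gap; for eight of ten gaps the move is 0.5 kcal/mol or less; counted over the 63 pairs whose gap is called in electronic energy: the same order in free energy in 36, the other order in none, too close to call in 27; this pair is one of those counted.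

With a further pair of the class in view, the gap in free energy is usually found within 0.5 kcal/mol of the gap in electronic energy; a single barrier is another matter: its median move, 4.3 kcal/mol, is at least twice the gap's, 0.2 kcal/mol; these numbers leave aside how near the harmonic treatment comes to the truth.

Worked on this pair: a move of 0.4 kcal/mol, within the 0.5 kcal/mol that eight of ten keep; and the order that is called in electronic energy cannot be called in free energy.

How often such an estimate holds was counted on some computed cases of the class; for further cases it may hold less often.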